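Notes for later. Start at the reactant end of the path, with the ring of `COc1cccc(-c2nn(C)c(=O)o2)c1` whole. As drawn, with labels on the reacting atoms, the step is `COc1cccc(-[c:8]2[n:4][n:2](C)[c:5](=O)[o:9]2)c1>>COc1cccc([C:8]#[N+:4][N-:2]C)c1.O=[C:5]=[O:9]`.

As drawn, from left to right, this step is a loss of carbon dioxide from a 1,3,4-oxadiazol-2(3H)-one to a nitrile imine.

The ring in the reactant has five atoms. Go round it by label: C8 carries the aryl group with its methoxy substituent, N4 is bonded to C8 and to N2, N2 carries the methyl group, C5 is the carbonyl carbon, and O9 links C5 back to C8. Two bonds break as drawn, C8-O9 and N2-C5, and both are ring bonds. Cutting them opens the ring and takes C5 out of it. C5 leaves with O9 and the carbonyl oxygen, and those three atoms make up `O=[C:5]=[O:9]`, where C5 is bonded to each oxygen by a double bond as drawn. What stays is the chain of C8, N4 and N2 in `C[N-:2][N+:4]#[C:8]c1cccc(OC)c1`, drawn with a triple bond between C8 and N4, a formal positive charge on N4 and a formal negative charge on N2. C8-N4 and N4-N2 are bonds on both sides of the arrow. The aryl group stays on C8 and the methyl group stays on N2. Neither the methoxy group nor the aryl ring holds a bond that breaks as drawn.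

Three things to settle from here: the order of the two ring bonds, the place of the transition state, the height of the climb.

For these notes, by bond order is meant the Wiberg bond order in the IAO basis. Energies come in now, and barriers are counted from the minimum at the reactant end of the path; unless something else is named they are given in electronic energy, in the gas phase, at B3LYP-D3(BJ)/def2-SVP.

Watch C8-O9 and N2-C5 here: at 25% of the stretch of the path in which the bonds change the electronic energy at B3LYP-D3(BJ)/def2-SVP in the gas phase is 43.5 kcal/mol above the minimum at the reactant end of the path, with C8-O9 at 1.99 Å (bond order 0.53), N2-C5 at 1.47 Å (0.93).

Do C8-O9 and N2-C5 change together or one after the other? Along the path C8-O9 changes before N2-C5. Per bond, C8-O9 reaches half of its change at 26% of the stretch of the path in which the bonds change, and N2-C5 reaches half of its change at 57% of that stretch. The path runs in two stages through a single transition state, with no minimum between them.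

Where does the transition state lie? The transition state comes at 52% of the stretch of the path in which the bonds change. At the transition state, N2-C5 is less advanced than C8-O9. Judged by how far the bond changes have come at the transition state, 67% on average (under 40% early, over 60% late), the transition state is late; the per cent of the stretch says where it lies on the way, which is another measure.

How high does the path go at that saddle point? The climb comes out as a barrier in electronic energy above the minimum at the reactant end of the path at B3LYP-D3(BJ)/def2-SVP in the gas phase that comes to 53.4 kcal/mol. Next to it stands a barrier in electronic energy above the minimum at the reactant end of the path at ωB97M-V/def2-TZVP//B3LYP-D3(BJ)/def2-SVP in the gas phase that comes to 59.5 kcal/mol.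

Now N2-C5 again, with C8-O9 beside it: at 76% of the stretch of the path in which the bonds change the electronic energy at B3LYP-D3(BJ)/def2-SVP in the gas phase is 51.3 kcal/mol above the minimum at the reactant end of the path, with C8-O9 at 2.80 Å (bond order 0.03), N2-C5 at 1.90 Å (0.37).

At 76% of that stretch the path is not yet at its end: the energy there lies 8.8 kcal/mol above the minimum at the product end of the path. The calculation gives a reaction energy of 42.5 kcal/mol in electronic energy between the minima at the two ends of the path at B3LYP-D3(BJ)/def2-SVP in the gas phase.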